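`CC[N+:8](=[CH2:1])[O-:4].C[C:5](C(F)(F)F)=[CH2:2]>>CC[N:8]1[CH2:1][CH2:2][C@@:5](C)(C(F)(F)F)[O:4]1`

`CC[N+:8](=[CH2:1])[O-:4].CO[C:5](C)=[CH2:2]>>CC[N:8]1[CH2:1][CH2:2][C@@:5](C)(OC)[O:4]1`

The two reactions drawn here belong to one class: read from left to right, each is a 1,3-dipolar cycloaddition of a nitrone to an alkene.

In both reactions the partner on the left is the same nitrone: N8 bears an ethyl group, a double bond to the methylene carbon C1 and a single bond to O4, with a positive formal charge on N8 and a negative one on O4. The alkene partner shares its frame in both reactions: a terminal methylene carbon, C2, is double-bonded to C5, and C5 carries a methyl group. The bond changes are common to both members. Two bonds form, C1-C2 and O4-C5. C1-N8 drops to a single bond, and C2-C5 drops to a single bond. One group differs, and it sits on C5, an atom that takes on a new bond to O4. In the trifluoromethyl member, C5 bears a trifluoromethyl group, attached through its carbon; in the methoxy member, C5 bears a methoxy group, attached through its oxygen. Each product is drawn without formal charges and contains a ring of five atoms: N8, C1, C2, C5 and O4. N8 keeps its ethyl group, and C5 holds the methyl group and the varied group outside the ring. In the methoxy member's product, C5 is bonded to two oxygen atoms, O4 and the methoxy oxygen.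

The kind of energy and the medium stay the same throughout: electronic energy, in the gas phase; both levels use one set of geometries, optimised at B3LYP-D3(BJ)/def2-SVP; the two barriers have the same kind of zero: the separated molecules; which barrier is the lower is said only for gaps over 1.0 kcal/mol. The trifluoromethyl member's barrier stands at 4.5 kcal/mol and the methoxy member's at 8.3 kcal/mol at B3LYP-D3(BJ)/def2-SVP; between the two lies a gap of 3.8 kcal/mol, the trifluoromethyl member being the lower. The trifluoromethyl member comes to a barrier of 10.5 kcal/mol at ωB97M-V/def2-TZVP, the methoxy member to one of 15.2 kcal/mol: the trifluoromethyl member has the lower barrier, by 4.7 kcal/mol. Set against B3LYP-D3(BJ)/def2-SVP, ωB97M-V/def2-TZVP moves the trifluoromethyl member's barrier by +6.0 kcal/mol and the methoxy member's by +6.9 kcal/mol; the gap between the two, counted as the methoxy member's barrier less the trifluoromethyl member's, changes from +3.8 kcal/mol to +4.7 kcal/mol, by 0.9 kcal/mol. For the 340 pairs counted in this class, which 432 reactions make up, the median size of a barrier's move is 5.3 kcal/mol, that of a gap's move 0.6 kcal/mol; 1.0 kcal/mol or less is the move of eight gaps in ten; 249 of the pairs have a gap that is called at B3LYP-D3(BJ)/def2-SVP: at ωB97M-V/def2-TZVP the order is kept in 214 of these, turned round in 1 and too close to call in 34; this pair is one of those counted. With a further pair of the class in view, carry the gap over from B3LYP-D3(BJ)/def2-SVP to ωB97M-V/def2-TZVP unchanged and allow 1.0 kcal/mol, which covers eight cases of ten; a barrier by itself moves by 5.3 kcal/mol in the median, at least twice as far as a gap (0.6 kcal/mol); none of these numbers says how accurate either level is. With 0.9 kcal/mol, the move of this pair's gap lies within the allowance of 1.0 kcal/mol; the pair's order holds: the trifluoromethyl member has the lower barrier at B3LYP-D3(BJ)/def2-SVP and at ωB97M-V/def2-TZVP.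

How often such an estimate holds was counted on some computed cases of the class; for further cases it may hold less often.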